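The forecaster pictured a chain of four atoms meeting a pair of carbons. The step as drawn, with its atoms labelled, is `COC[C:4](=[O:10])[CH:8]=[C:6]=[O:9].[CH:5]#[CH:3]>>COC[c:4]1[o:10][cH:5][cH:3][c:6](=[O:9])[cH:8]1`. The step drawn here, read from left to right, is a [4+2] cycloaddition of an alpha-oxoketene with an alkyne to a 4H-pyran-4-one. Partner A is `COC[C:4](=[O:10])[CH:8]=[C:6]=[O:9]`, which bears C4, C6, C8, O9 and O10, and partner B is `[CH:5]#[CH:3]`, which bears C3 and C5.

What can be read off the drawing before any calculation? C4 carries the methoxymethyl group and O10, C8 links C4 to C6, and C6 bears O9. Partner B has only hydrogens on its two carbons. Two bonds must form, O10-C5 and C6-C3, and the product ring they close has six members: O10, C5, C3, C6, C8 and C4.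

What would a reader of these structures have to decide next? The forecaster judged the ketene carbon C6 to be strongly electrophilic. It reasoned that the cumulated carbonyl and the adjacent enone would make the whole four-atom chain electron-poor. The forecaster thought that partner B would be a weak nucleophile, so the reaction should lean on the electrophilicity of partner A. It expected the contact at C6-C3 to develop well ahead of O10-C5, and it expected the oxygen to close from the longer distance.

And the height of the barrier? The forecaster argued that a poor two-carbon partner would raise it. It reasoned that the lost freedom of two molecules brought together would raise the free energy further.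

Where on the path should the saddle point lie? The forecaster expected a stabilized product and a strongly downhill step. It concluded that the transition state should be early, with both forming bonds still long.

Each of these claims needs its number, and the distances come first. For C6-C3 the calculation pairs C6-C3 measuring 1.47 Å at the product end of the path with C6-C3 measuring 2.11 Å at the transition state. The forecast of 2.15 Å for C6-C3 is 0.04 Å longer than the calculated value and counts as a hit. For O10-C5 the pair is O10-C5 measuring 1.35 Å at the product end of the path and O10-C5 measuring 2.17 Å at the transition state. The forecast of 2.45 Å for O10-C5 is 0.28 Å longer than the calculated value.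

Distances alone leave open how far the bonding has come. Bond orders are Wiberg bond orders in the IAO basis and charges are IAO charges, at B3LYP-D3(BJ)/def2-SVP. The optimised saddle point has a C6-C3 bond order of 0.31 at the transition state and an O10-C5 bond order of 0.20. C6-C3 stands at 30% of its change in bond order, and O10-C5 stands at 17% of its change in bond order. The two forming bonds have made 23% of their change in bond order on average. Alongside stands a synchronicity of 0.74 at the transition state. In the remaining framework the same geometry carries a C4-C8 bond order of 1.23 at the transition state, a C8-C6 bond order of 1.44 and a C5-C3 bond order of 2.56. Along the path the bonds change in one stage. On the character of the saddle point, the blind forecast that the transition state would be early holds: this is an early transition state.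

Which pair of frontier orbitals lies closer? The gap from the HOMO of partner A to the LUMO of partner B at B3LYP-D3(BJ)/def2-SVP, 7.8 eV, is larger than the gap from the HOMO of partner B to the LUMO of partner A at B3LYP-D3(BJ)/def2-SVP, 6.3 eV. And where does the charge go? Partner B has given up 0.11 e of charge at the transition state, and partner A has taken up 0.11 e of charge at the transition state.

Now the energies. What follows is free energy (harmonic, 1 M) at ωB97M-V/def2-TZVP on geometries from B3LYP-D3(BJ)/def2-SVP in the gas phase wherever nothing else is named, with each barrier counted from the separated molecules. Between the two sides of the drawing lies a -39.2 kcal/mol reaction energy in free energy (harmonic, 1 M) between the separate, relaxed molecules of the two sides at ωB97M-V/def2-TZVP//B3LYP-D3(BJ)/def2-SVP in the gas phase.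

What does it cost to bring the partners into this geometry? The 17.4 kcal/mol of electronic energy to distort partner A, the 8.3 kcal/mol of electronic energy to distort partner B and the electronic interaction energy of -9.2 kcal/mol between them add up to the barrier of 16.5 kcal/mol in electronic energy above the separated molecules at B3LYP-D3(BJ)/def2-SVP in the gas phase.

How high is the barrier in free energy? On the geometries optimised at B3LYP-D3(BJ)/def2-SVP, the saddle point's and those of the minima on both sides, the barrier in free energy (harmonic, 1 M) above the separated molecules in the gas phase comes to 26.2 kcal/mol at B3LYP-D3(BJ)/def2-SVP, 28.7 kcal/mol at B3LYP/6-31G(d), 29.4 kcal/mol at B3LYP-D3(BJ)/def2-TZVP, 30.0 kcal/mol at M06-2X/6-31G(d) and 33.4 kcal/mol at ωB97M-V/def2-TZVP. The blind forecast of 32.0 kcal/mol for the barrier in free energy (harmonic, 1 M) above the separated molecules at ωB97M-V/def2-TZVP//B3LYP-D3(BJ)/def2-SVP in the gas phase lies 1.4 kcal/mol under the calculated value and counts as a hit.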